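How does the barrier for loss of dinitrogen in `C1C[C@H:9]2[N:6]=[N:8][C@@H:5]1[CH:3]=[N:7]2>>C1C[CH:9]=[N:7][CH:3]=[CH:5]1.[N:8]#[N:6]` respond when a hydrogen on the saturated bridge is replaced by an acetyl(methyl)amino group, as in `CC(=O)N(C)[C@H]1C[C@H:5]2[CH:3]=[N:7][C@@H:9]1[N:6]=[N:8]2`?

Start with the drawn structures. In each reactant the unit N8-N6 spans C5 and C9, and C3 and N7 form a second bridge between the same two carbons. Two bonds break in the step, C5-N8 and N6-C9. N8-N6 leaves as dinitrogen, C5-C3 and C9-N7 each rise to a double bond, and N7-C3 drops to a single bond. The ring products are `C1=CN=CCC1` and `CC(=O)N(C)[C@@H]1C=NC=CC1`, each formed beside dinitrogen.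

Now the change. The acetyl(methyl)amino group stands on the saturated bridge carbon bonded to C9. That carbon keeps all its bonds, whereas C9 loses one, which places the group next to a reacting atom. A methylene carbon lies between the substituted carbon and C5. Two questions are open. Does the barrier move, and in which direction? Does N6-C9, the breaking bond nearest to the group, respond differently from C5-N8?

For all energies here, energies are given in electronic energy at ωB97M-V/def2-TZVP//B3LYP-D3(BJ)/def2-SVP in the gas phase, unless something else is named, and a barrier is counted from the reactant at its lowest located minimum. Computed for this pair, from the hydrogen member to the acetyl(methyl)amino member the barrier in electronic energy above the reactant at its lowest located minimum at ωB97M-V/def2-TZVP//B3LYP-D3(BJ)/def2-SVP in the gas phase goes down by 1.2 kcal/mol, from 11.4 kcal/mol to 10.2 kcal/mol.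

Next come the transition states, beginning with N6-C9 and its partner C5-N8. The hydrogen member supplies the reference: C5-N8 at the transition state of the hydrogen member, 1.86 Å, is longer than N6-C9, 1.79 Å. With the group in place, C5-N8 at the transition state of the acetyl(methyl)amino member, 1.87 Å, is longer than N6-C9, 1.77 Å. How far has each bond changed in the hydrogen member? Here bond orders are Wiberg bond orders in the IAO basis, at B3LYP-D3(BJ)/def2-SVP, and on that measure at the transition state of the hydrogen member, C5-N8 and N6-C9 are about equally far along. Setting the pair side by side on distances and on bond-order change, the two members are about the same in the C5-N8 distance, the N6-C9 distance, the mean share of their change in bond order that the two breaking bonds have made and the synchronicity, all at the transition state. Along the reaction path, the transition state is early in both members.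

Where does the step end in energy? In the calculation, the reaction energy in electronic energy between the separate, relaxed molecules of the two sides at ωB97M-V/def2-TZVP//B3LYP-D3(BJ)/def2-SVP in the gas phase for the acetyl(methyl)amino member, -34.4 kcal/mol, is lower than that for the hydrogen member, -33.2 kcal/mol. Barriers also come from the method used for the geometries, where the barrier in electronic energy above the reactant at its lowest located minimum at B3LYP-D3(BJ)/def2-SVP in the gas phase for the hydrogen member, 7.7 kcal/mol, and that for the acetyl(methyl)amino member, 7.0 kcal/mol, are about the same.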